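A: Look at the groups on the reacting atoms in `C(C[N:6](C[C@H]1COc2ccccc2O1)[C@H]1CC[C@@H](Oc2ccccc2)[C@H]1O)C[CH2:8][Br:4]>>O1c2ccccc2OC[C@@H]1C[N+:6]1([CH2:8]CCC1)[C@H]1CC[C@H]([C@H]1O)Oc1ccccc1.[Br-:4]`. N6 is a tertiary amine nitrogen with three carbon groups: a carbon of a cyclopentane ring, a methylene group on a dioxane ring fused to benzene, and the butyl chain that carries C8 at its terminus. C8 is a methylene carbon bearing Br4. The cyclopentane carbon beside the one on N6 bears a hydroxyl group, and the carbon beyond that bears a phenoxy group.

B: Which bonds have to change?

A: N6-C8 forms and C8-Br4 breaks. In the product, N6 carries a formal positive charge, beside a bromide ion. The new ring has five members. As drawn, the step is a cyclisation in which an amine expels bromide from its own chain.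

B: What would one expect from the structures alone?

A: The forecaster reasoned that two neutral groups become a cation and an anion. It expected a strongly polarised transition state that would be fairly late. The carbon-bromine bond should be well stretched there, and the nitrogen-carbon bond should be substantially formed.

B: And the hydroxyl group?

A: The forecaster thought it might turn toward the departing bromide. That contact should reduce the barrier moderately. The tether was thought to bend the attack away from linear at some cost.

B: So how long are the two bonds?

A: The optimised reactant has C8-Br4 at 1.95 Å in the path's first minimum. The saddle point shows lengths of 2.02 Å for N6-C8 and 2.56 Å for C8-Br4 at the saddle point. Next comes N6-C8 at 1.53 Å at the path's end. The blind guess of 2.08 Å for N6-C8 in the transition structure was 0.06 Å too long. For the bond to bromine, the forecast of 2.55 Å for C8-Br4 lay 0.01 Å too short.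

B: How far has each bond changed at that point?

A: The Wiberg bond orders come from GFN2-xTB. The saddle point has a bond order of 0.35 for N6-C8 at the saddle point and a bond order of 0.52 for C8-Br4.

B: How high is the barrier?

A: Energies are gas-phase free energy (low modes after Grimme, at 298 K and 1 atm), measured from the starting minimum, unless noted. Geometries and energies stem from the neural network potential OrbMol v2. The calculation yields a barrier of 27.0 kcal/mol. The blind forecast of 23.0 kcal/mol for the barrier was 4.0 kcal/mol too low. One initial conformer lies behind the barrier.

B: And the energy balance of the whole step?

A: The computation yields a reaction energy that comes to -0.3 kcal/mol from one end of the path to the other, the products staying together as an ion pair. The potential mimics ωB97M-V in def2-TZVPD.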